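`FC(F)(F)c1cccc([C:1]#[N+:9][CH-:4][C:3](C2CC2)=[O:2])c1`

In this case the groups around the reacting atoms can be read directly from the drawing. C1, the carbon of the triple bond to N9, carries a phenyl ring that bears a trifluoromethyl group. N9 has a formal positive charge, and its neighbour C4 has a formal negative charge and one hydrogen. C3 links C4 to the carbonyl oxygen O2 and carries the cyclopropyl group. The step is drawn as `FC(F)(F)c1cccc([C:1]#[N+:9][CH-:4][C:3](C2CC2)=[O:2])c1>>FC(F)(F)c1cccc(-[c:1]2[o:2][c:3](C3CC3)[cH:4][n:9]2)c1`.

The step drawn here, read from left to right, is a ring closure of a C-acyl nitrile ylide to an oxazole.

The one new bond as drawn is C1-O2, which joins the aryl-bearing carbon to the carbonyl oxygen. In the product, O2 stands between C1 and C3 and N9 between C1 and C4, so a ring closes. C1-N9 drops to a double bond, C3-O2 drops to a single bond, and C4-C3 rises to a double bond.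

The saddle point and the minima on both sides were optimised at B3LYP-D3(BJ)/def2-SVP, and each further level in this discussion is a single point on those structures. Two questions are open: how high is the barrier to closing C1-O2, and what is the reaction energy? What follows is electronic energy at B3LYP-D3(BJ)/def2-SVP in the gas phase, with each barrier counted from the minimum at the reactant end of the path, wherever nothing else is named. For the closure of C1-O2, the calculation finds a 1.0 kcal/mol barrier in electronic energy above the minimum at the reactant end of the path at B3LYP-D3(BJ)/def2-SVP in the gas phase. The step as a whole comes with a reaction energy of -39.3 kcal/mol in electronic energy between the minima at the two ends of the path at B3LYP-D3(BJ)/def2-SVP in the gas phase.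

What do these structures give when the functional is kept and the basis set is changed? That single point yields a 1.2 kcal/mol barrier in electronic energy above the minimum at the reactant end of the path at B3LYP-D3(BJ)/def2-TZVP//B3LYP-D3(BJ)/def2-SVP in the gas phase. It also yields a reaction energy of -37.1 kcal/mol in electronic energy between the minima at the two ends of the path at B3LYP-D3(BJ)/def2-TZVP//B3LYP-D3(BJ)/def2-SVP in the gas phase. With B3LYP-D3(BJ)/def2-SVP as the reference, B3LYP-D3(BJ)/def2-TZVP//B3LYP-D3(BJ)/def2-SVP moves the barrier, counted from the minimum at the reactant end of the path, by no more than 0.2 kcal/mol, in electronic energy in the gas phase: the two values count as about the same.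

What comes with a new functional on that same basis set? Here the saddle point carries a 1.3 kcal/mol barrier in electronic energy above the minimum at the reactant end of the path at PBE0-D3(BJ)/def2-TZVP//B3LYP-D3(BJ)/def2-SVP in the gas phase. The minima at this single point are separated by a reaction energy of -44.0 kcal/mol in electronic energy between the minima at the two ends of the path at PBE0-D3(BJ)/def2-TZVP//B3LYP-D3(BJ)/def2-SVP in the gas phase. With B3LYP-D3(BJ)/def2-SVP as the reference, PBE0-D3(BJ)/def2-TZVP//B3LYP-D3(BJ)/def2-SVP moves the barrier, counted from the minimum at the reactant end of the path, by no more than 0.3 kcal/mol, in electronic energy in the gas phase: the two values count as about the same.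

A third functional appears with two basis sets, and the one used for the geometry comes first. The calculation then has a 1.2 kcal/mol barrier in electronic energy above the minimum at the reactant end of the path at ωB97X-D/def2-SVP//B3LYP-D3(BJ)/def2-SVP in the gas phase. Alongside it stands a reaction energy of -46.7 kcal/mol in electronic energy between the minima at the two ends of the path at ωB97X-D/def2-SVP//B3LYP-D3(BJ)/def2-SVP in the gas phase. With B3LYP-D3(BJ)/def2-SVP as the reference, ωB97X-D/def2-SVP//B3LYP-D3(BJ)/def2-SVP moves the barrier, counted from the minimum at the reactant end of the path, by no more than 0.2 kcal/mol, in electronic energy in the gas phase: the two values count as about the same.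

What remains is the other basis set for this functional. The saddle point there has a 1.1 kcal/mol barrier in electronic energy above the minimum at the reactant end of the path at ωB97X-D/6-311+G(d,p)//B3LYP-D3(BJ)/def2-SVP in the gas phase. The step comes with a reaction energy of -44.7 kcal/mol in electronic energy between the minima at the two ends of the path at ωB97X-D/6-311+G(d,p)//B3LYP-D3(BJ)/def2-SVP in the gas phase. With B3LYP-D3(BJ)/def2-SVP as the reference, ωB97X-D/6-311+G(d,p)//B3LYP-D3(BJ)/def2-SVP moves the barrier, counted from the minimum at the reactant end of the path, by no more than 0.1 kcal/mol, in electronic energy in the gas phase: the two values count as about the same.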